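Two bonds have to be made in `CC(C)[C:6]#[N+:7][O-:4].CO[C:3]#[CH:1]>>CO[c:3]1[o:4][n:7][c:6](C(C)C)[cH:1]1`: C6-C1 and O4-C3, and no bond is drawn as breaking outright. The step drawn here, read from left to right, is a 1,3-dipolar cycloaddition of a nitrile oxide to an alkyne.

Take nothing on trust, not even the drawing, and read it atom by atom. In `CC(C)[C:6]#[N+:7][O-:4]`, C6 carries the isopropyl group and is triply bonded to N7; N7 bears the formal plus charge, and O4, bound to N7, bears the formal minus charge. In `CO[C:3]#[CH:1]`, C3 carries the methoxy group, C1 carries the hydrogen, and a triple bond joins the two. The product `CO[c:3]1[o:4][n:7][c:6](C(C)C)[cH:1]1` has a five-membered ring. Check the labels against that ring: O4 is bound to N7 and to C3, C1 is bound to C3 and to C6, and C6 is bound to N7. C3 keeps the methoxy group, C6 keeps the isopropyl group, and C1 keeps the hydrogen. C1-C3 and C6-N7 are drawn triple on the left and stand in the ring on the right.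

Two conventions are needed for what comes next. Charges are IAO charges and bond orders are Wiberg bond orders in the IAO basis. Energies are given in electronic energy at B3LYP-D3(BJ)/def2-SVP in the gas phase and a barrier is counted from the complex of the two partners, unless something else is named.

Where on the way does the transition state stand? 18% of the stretch of the path in which the bonds change lies before the transition state. And how far have C6-C1 and O4-C3 come there, counted in bond order? The two forming bonds have made 17% of their change in bond order at the transition state, on average: by that measure (under 40% early, over 60% late) it is early; where it lies on the way, in per cent of the stretch, is another measure.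

How high does the climb go for these two partners? The calculation gives a barrier of 15.2 kcal/mol above the complex of the two partners, in electronic energy at B3LYP-D3(BJ)/def2-SVP in the gas phase. Beside it stands a barrier of 18.8 kcal/mol above the complex of the two partners, in electronic energy at ωB97M-V/def2-TZVP//B3LYP-D3(BJ)/def2-SVP in the gas phase.

How far apart do C6 and C1 stand now, and O4 and C3? 25% of the way along the stretch of the path in which the bonds change, the electronic energy at B3LYP-D3(BJ)/def2-SVP in the gas phase lies 14.1 kcal/mol above the complex of the two partners; C6-C1 measures 2.05 Å (bond order 0.41), O4-C3 measures 2.58 Å (0.19).

Do the two new bonds change in step, or one after the other? Along the path C6-C1 changes before O4-C3. Can that order be put in figures? C6-C1 has made half of its change by 35% of the stretch of the path in which the bonds change, and O4-C3 has made half of its change by 63% of that stretch. The path has a single stage.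

The same atoms once more, then: what do C6 and C1, and O4 and C3, show at the next point? 74% of the way along the stretch of the path in which the bonds change, the electronic energy at B3LYP-D3(BJ)/def2-SVP in the gas phase lies 39.4 kcal/mol below the complex of the two partners; C6-C1 measures 1.50 Å (bond order 1.08), O4-C3 measures 1.89 Å (0.70).

Careful here: the point at 74% of that stretch is not the path's end: its energy stands 44.0 kcal/mol above the minimum at the product end of the path. The step as a whole has a reaction energy that comes to -83.4 kcal/mol between the minima at the two ends of the path, in electronic energy at B3LYP-D3(BJ)/def2-SVP in the gas phase.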